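The bonds to be made and broken are read from the named atoms of `[CH3:3][OH:5].COC[C:4](c1ccccn1)=[O:6]>>[CH2:3]=[O:5].COC[C@H:4](c1ccccn1)[OH:6]`. The step drawn here, read from left to right, is an uncatalysed transfer of two hydrogens from an alcohol to a carbonyl group. The alcohol is methanol, `[CH3:3][OH:5]`, and the carbonyl compound is the ketone `COC[C:4](=[O:6])c1ccccn1`. In methanol, C3 carries three hydrogens, H3 among them, and the oxygen O5, which in turn carries H5. The ketone has its carbonyl carbon C4 doubly bonded to O6. Besides O6, C4 bears two carbon substituents: a pyridine ring, joined through the ring carbon next to the ring nitrogen, and a methoxymethyl group, whose methylene carbon stands between C4 and the ether oxygen. The pyridine ring is six-membered, and its nitrogen carries no hydrogen. In the ketone, neither C4 nor O6 carries a hydrogen. Two bonds form, H3-C4 and H5-O6. Two bonds break, H3-C3 and O5-H5. H3 passes from carbon to carbon, between C3 and C4, and H5 passes from oxygen to oxygen, between O5 and O6. C3 and O5 stay bonded to each other, as do C4 and O6: C3-O5 rises to a double bond, and C4-O6 drops to a single bond. The other two hydrogens on C3 stay in place, and no bond of the ring or of the methoxymethyl group changes. The products are formaldehyde, `[CH2:3]=[O:5]`, and the secondary alcohol `COC[C@@H:4]([OH:6])c1ccccn1`, in which C4 is a stereocentre that newly bears the former H3 and a hydroxyl group made of O6 and the former H5. Electronic energies in the gas phase, barriers from the separated molecules; both levels on geometries from B3LYP-D3(BJ)/def2-SVP. This step's barrier reads 31.1 kcal/mol at M06-2X/def2-TZVP and 32.1 kcal/mol at ωB97M-V/def2-TZVP, a move by +1.0 kcal/mol. The 92 steps of its class computed alike show +1.3 kcal/mol in the median for that change, eight of ten between +0.9 kcal/mol and +1.6 kcal/mol: this step lies inside that span. Add the class's median to a barrier at M06-2X/def2-TZVP: in eight of ten or more of these steps the sum lay within 0.4 kcal/mol of the barrier at ωB97M-V/def2-TZVP; on a next step of the class allow for as much. For this step too the sum came within the allowance: 32.4 kcal/mol, 0.3 kcal/mol from its barrier at ωB97M-V/def2-TZVP; with nothing added the two barriers lie 1.0 kcal/mol apart; this step is itself among the 92 steps counted.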